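What happens when this bridged ketone gives up its bridge, how high is the climb, and what does the top of it look like?

Let us start with what the forecaster could see and what it could not. It could see the drawn structures, the list of bonds that change, the level and the medium, but it could see no number from any calculation. The drawing is this: `COC(=O)[C:6]1=[C:5](F)[C@@H:7]2CC[C@H:1]1[C:8]2=[O:2]>>COC(=O)[C:6]1=[CH:1]CC[CH:7]=[C:5]1F.[C-:8]#[O+:2]`.

The step drawn here, read from left to right, is a cheletropic loss of carbon monoxide from a cyclic ketone to a diene.

Read the left side slowly. A six-membered ring runs through C1, C6, C5, C7 and two methylene carbons. C5 carries the fluorine and C6 carries the ester group, and the drawn ring double bond joins these two. C8 is the carbonyl carbon, with O2 on it, and it bridges C1 and C7 across the ring. On the right side C8 and O2 have left as carbon monoxide. So C7-C8 breaks and C1-C8 breaks. In the ring, C7-C5 rises to a double bond, C6-C1 rises to a double bond, and C5-C6 drops to a single bond. The carbon-oxygen bond goes from the drawn double bond to the drawn triple bond of the departing fragment.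

From these structures alone the forecaster reasoned that the bicyclic skeleton stored energy that the loss of the bridge would set free. It expected the strong triple bond of the departing fragment to add to that drive. The forecaster thought that the transition state should come early, with both breaking bonds still near their resting lengths. The barrier was thought to depend mainly on how easily the two breaking bonds could loosen together. The ester group on C6 was expected to come into conjugation with the new diene, and that help should ease the barrier. The forecaster reasoned that the two stretched bonds should be unequal, with C1-C8 the longer. It thought the ester-bearing C6 next to C1 should support the emerging electron density better than the fluorinated C5 next to C7, a premise that is probably mistaken, since the ester can delocalise density from C7, through the ring double bond, but not from C1.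

Now to the calculation, and to the height of the climb. What follows is electronic energy at ωB97M-V/def2-TZVP on geometries from B3LYP-D3(BJ)/def2-SVP in the gas phase wherever nothing else is named, with each barrier counted from the reactant at its lowest located minimum. For the loss of carbon monoxide, the calculation gives a 36.7 kcal/mol barrier in electronic energy above the reactant at its lowest located minimum at ωB97M-V/def2-TZVP//B3LYP-D3(BJ)/def2-SVP in the gas phase. The blind forecast of 17.0 kcal/mol for the barrier in electronic energy above the reactant at its lowest located minimum at ωB97M-V/def2-TZVP//B3LYP-D3(BJ)/def2-SVP in the gas phase lies 19.7 kcal/mol under the calculated value.

Next comes the geometry of the saddle point, which has a single imaginary frequency of 485i cm-1. The path has a single stage. Take the bridge bond to C7 now. The optimised structures have a C7-C8 distance of 1.56 Å at the reactant end of the path and a C7-C8 distance of 2.31 Å at the transition state. The forecast of 2.10 Å for C7-C8 is 0.21 Å shorter than the calculated value. The bridge bond to C1 is the next one to ask about. The same two points carry a C1-C8 distance of 1.54 Å at the reactant end of the path and a C1-C8 distance of 1.97 Å at the transition state. The forecast of 2.22 Å for C1-C8 is 0.25 Å longer than the calculated value. Side by side, C7-C8 at the transition state, 2.31 Å, is longer than C1-C8, 1.97 Å. The forecast that C1-C8 would be the longer of the two does not hold. Now the motion across the saddle point. Of the stretching of the two breaking bonds in the imaginary mode, C1-C8 makes up 73%.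

The remaining question is how the transition state looks. By bond order is meant the Wiberg bond order in the IAO basis, by charge the IAO charge, at B3LYP-D3(BJ)/def2-SVP. Around the ring the calculation has a C7-C5 bond order of 1.44 at the transition state, a C6-C1 bond order of 1.30 and a C5-C6 bond order of 1.28. The departing fragment has a C8-O2 bond order of 2.27. On the bridge, the bond order of C1-C8 at the transition state, 0.47, is larger than that of C7-C8, 0.28. C7-C8 has covered 69% of the way to its product bond order at the transition state, and C1-C8 has covered 50% of the way to its product bond order. On average the two breaking bonds stand at 59% of their change in bond order. On the position of the saddle point along the path, the blind forecast that the transition state would be early does not hold: the transition state is central.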